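`COC[N:9]=[N+:7]=[N-:3].CC(C)/[CH:5]=[CH:2]/C`

I begin with what is drawn. The left partner is a chain of three nitrogens, N9, N7 and N3. N9 is the one that bears a carbon, and that carbon belongs to a methoxymethyl group. N7 in the middle carries the formal plus charge. N3 at the end carries the formal minus charge and bears no substituent. The right partner is an alkene, with C2 and C5 as its two double-bonded carbons. C2 carries a methyl group, C5 carries an isopropyl group, and each keeps one hydrogen.

The step reads `COC[N:9]=[N+:7]=[N-:3].CC(C)/[CH:5]=[CH:2]/C>>COC[N:9]1[N:7]=[N:3][C@H:5](C(C)C)[C@H:2]1C`. As drawn, from left to right, this step is a 1,3-dipolar cycloaddition of an azide to an alkene. Reading left to right, N9-C2 forms and N3-C5 forms, so the methyl-bearing carbon ends up on the substituted nitrogen and the isopropyl-bearing carbon on the bare end of the chain. C2-C5 drops to a single bond, and so does N9-N7. The product has a five-membered ring made of N9, N7, N3, C5 and C2.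

Now the energy. How high is the climb to the saddle point? From which zero do I count it? How much does the number move with the level of theory, and with the surrounding medium? I settle the convention before I quote anything: unless something else is named, barriers are counted from the separated molecules and given in electronic energy, in the gas phase, at ωB97M-V/def2-TZVP//B3LYP-D3(BJ)/def2-SVP.

The climb to the saddle point comes out as a 21.1 kcal/mol barrier at ωB97M-V/def2-TZVP//B3LYP-D3(BJ)/def2-SVP in the gas phase, in electronic energy, above the separated molecules. The two partners also form a complex, and that minimum is a starting point of its own. Counted from there, the same saddle point carries a 25.9 kcal/mol barrier at ωB97M-V/def2-TZVP//B3LYP-D3(BJ)/def2-SVP in the gas phase, in electronic energy, above the complex of the two partners.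

So I have two zeros and one saddle point. How far apart do the zeros lie on the level that produced the geometries? Counted from the complex of the two partners the barrier in electronic energy at B3LYP-D3(BJ)/def2-SVP in the gas phase is 7.0 kcal/mol higher than counted from the separated molecules. The depth of the complex is no sharp number here: in a double-zeta basis close partners borrow each other's basis functions, and that lowers both the complex and the transition state by a few kcal/mol against the separated molecules.

I move on to the method. I hold the geometries fixed and change only the way the energy is evaluated. What does each level give? The barrier in electronic energy above the separated molecules in the gas phase, always with the saddle point and the minima on both sides as optimised at B3LYP-D3(BJ)/def2-SVP, comes to 14.5 kcal/mol at B3LYP-D3(BJ)/def2-SVP, 13.7 kcal/mol at B3LYP-D3(BJ)/6-31G(d), 23.8 kcal/mol at M06-2X/def2-TZVP, 19.9 kcal/mol at ωB97X-D/6-311+G(d,p) and 21.1 kcal/mol at ωB97M-V/def2-TZVP.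

I take the geometry's own level as my yardstick and go through the others one at a time. I start with the same functional in the other basis set. With B3LYP-D3(BJ)/def2-SVP as the reference, B3LYP-D3(BJ)/6-31G(d)//B3LYP-D3(BJ)/def2-SVP moves the barrier, counted from the separated molecules, by no more than 0.8 kcal/mol, in electronic energy in the gas phase: the two values count as about the same. Then I take the next functional. With B3LYP-D3(BJ)/def2-SVP as the reference, M06-2X/def2-TZVP//B3LYP-D3(BJ)/def2-SVP gives a barrier, counted from the separated molecules, that is 9.3 kcal/mol higher, in electronic energy in the gas phase. One more remains. With B3LYP-D3(BJ)/def2-SVP as the reference, ωB97X-D/6-311+G(d,p)//B3LYP-D3(BJ)/def2-SVP gives a barrier, counted from the separated molecules, that is 5.4 kcal/mol higher, in electronic energy in the gas phase.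

The surroundings come last. I start with one solvent and its two continuum models. Going from the gas phase to a conductor-like polarizable continuum model of acetonitrile at B3LYP-D3(BJ)/def2-SVP, in electronic energy, moves the barrier, counted from the separated molecules, by 0.8 kcal/mol: the two values count as about the same. Going from the gas phase to the SMD (solvation model based on density) continuum model of acetonitrile at B3LYP-D3(BJ)/def2-SVP, in electronic energy, moves the barrier, counted from the separated molecules, by 0.1 kcal/mol: the two values count as about the same. Then I take the second solvent, again with both models. Going from the gas phase to a conductor-like polarizable continuum model of toluene at B3LYP-D3(BJ)/def2-SVP, in electronic energy, moves the barrier, counted from the separated molecules, by 0.6 kcal/mol: the two values count as about the same. Going from the gas phase to the SMD (solvation model based on density) continuum model of toluene at B3LYP-D3(BJ)/def2-SVP, in electronic energy, moves the barrier, counted from the separated molecules, by 0.3 kcal/mol: the two values count as about the same.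

Where does the step lead? The path has a reaction energy of -21.6 kcal/mol at B3LYP-D3(BJ)/def2-SVP in the gas phase, in electronic energy, between the minima at the two ends of the path. The step has a reaction energy of -26.1 kcal/mol at ωB97M-V/def2-TZVP//B3LYP-D3(BJ)/def2-SVP in the gas phase, in electronic energy, between the minima at the two ends of the path.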